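In `O=[N+]([O-])/[CH:1]=[CH:7]\[CH:8]=[CH:3]/[CH:5]=[C:9]=O>>O=[N+]([O-])[C@@H:1]1[C:9](=O)[CH:5]=[CH:3][CH:8]=[CH:7]1`, C9-C1 has to be made, C7-C1, C3-C8 and C9-C5 have to give up their double bonds, and C5-C3 and C8-C7 have to take up double bonds in their place. The step drawn here, read from left to right, is a six-electron ring closure of a dienylketene to a cyclohexa-2,4-dienone.

The reactant `O=[C:9]=[CH:5]/[CH:3]=[CH:8]\[CH:7]=[CH:1]/[N+](=O)[O-]` is an open chain of six carbon atoms, read from the nitro end as C1, C7, C8, C3, C5 and C9. Three carbon-carbon double bonds run along that chain: C1 to C7, C8 to C3 and C5 to C9. The one at C9 belongs to the ketene unit, where C9 also carries a doubly bound oxygen atom and no hydrogen. C1, C7, C8, C3 and C5 each carry one hydrogen atom. The product `O=C1C=CC=C[C@@H]1[N+](=O)[O-]` is a six-membered ring of carbon atoms with a ketone carbonyl group and two ring double bonds.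

Of the bonds that change, one is new: C9-C1 forms, and it joins the two ends of the chain, so a ring closes. No bond is lost outright in the step. C9-C5 drops to a single bond, C3-C8 drops to a single bond and C7-C1 drops to a single bond. C5-C3 rises to a double bond and C8-C7 rises to a double bond.

C1, one terminus of the new bond, carries the nitro group, drawn with a positive nitrogen and a negative oxygen, and one hydrogen. C9, the other terminus, carries the ketene oxygen, which stays doubly bound to it as the carbonyl oxygen of the product. Next to C1 stands C7, next to C9 stands C5, and both bear hydrogen alone. In the product, C1 is the one saturated ring carbon: the nitro group, its hydrogen, C9 and C7 are its four neighbours, and it is drawn as a stereocentre with one configuration. C9 lies directly beside it, so the nitro group ends up on the carbon next to the carbonyl group. The remaining ring atoms, C5, C3, C8 and C7, each keep their one hydrogen.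

Counted from the minimum at the reactant end of the path, the energies are electronic, at B3LYP-D3(BJ)/def2-SVP in the gas phase; how far a bond has come is measured by the share made of its change in Wiberg bond order from end to end of the path. The step has a barrier of 12.7 kcal/mol and a reaction energy of -22.3 kcal/mol. The saddle point in numbers: C9-C1 2.31 Å (bond order 0.26). At the saddle point the forming bond has come 26% of its way; its class, 94 steps computed alike, has a median of 28%, with eight of ten from 25% to 29%: this step lies at the lower edge of that span, within a point of its end. Cut in two at their median reaction energy, -28.2 kcal/mol, these steps stand so: the more downhill half has its saddle points at a median of 27%, the other half at 28%: within a point of each other: in this class the two halves do not part; this step is of the less downhill half. Three classes computed alike, in the order of their median reaction energies, each with that median and with the median of how far the bonds have come at its saddle points: 222 steps of the kind a diimide reduction of an alkene: -71.4 kcal/mol, 21%; this step's own class, 94 steps: -28.2 kcal/mol, 28%; 409 steps of the kind a retro-hetero-Diels-Alder loss of carbon dioxide from a 3,6-dihydro-2-pyranone to a diene: -0.4 kcal/mol, 53%. On a next step of this step's class allow for 3 points to either side of the class's median: eight of ten or more of its steps lie within that.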